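`C[N:1]1[C:9](=[O:6])[C:3](=O)[CH:5]=[C:8]1C(F)F`

Start with what sits around the reacting atoms. You have a five-membered ring. N1 carries a methyl group, C9 carries the carbonyl oxygen O6, and its neighbour C3 carries a second carbonyl oxygen. C8 bears the difluoromethyl group and is joined to both N1 and C5, the one ring carbon with a hydrogen. So C9 sits between N1 and C3, and both of its ring bonds are in play.

Here is the step as drawn: `C[N:1]1[C:9](=[O:6])[C:3](=O)[CH:5]=[C:8]1C(F)F>>C/[N:1]=[C:8](\C(F)F)[CH:5]=[C:3]=O.[C-:9]#[O+:6]`. As drawn, from left to right, this step is a loss of carbon monoxide from a pyrrole-2,3-dione to an imidoylketene.

Now read the right-hand side against the left. Two bonds break, N1-C9 and C9-C3, and C9 leaves the ring with O6. In what stays behind, N1-C8 rises to a double bond, C3-C5 rises to a double bond, and C5-C8 drops to a single bond; in the carbon monoxide that leaves, C9-O6 rises to a triple bond.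

What would a forecaster make of these structures alone? The forecaster reasoned that C9-C3 would be the weaker of the two bonds. It argued that two adjacent carbonyl carbons would repel each other through their partial positive charges. The forecaster expected N1-C9 to be strengthened as an amide bond by the nitrogen lone pair and by the methyl group. It expected C9-C3 to lengthen first and N1-C9 to break afterwards. The forecaster concluded that the transition state would be late, with C9-C3 essentially cleaved by then and imine and ketene character already developed. It reasoned that these sequential cleavages would give a path in two stages. The forecaster guessed the barrier height from a loss of carbon monoxide that gives up an amide bond.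

Now follow the path yourself. Energies are given in electronic energy at B3LYP-D3(BJ)/def2-SVP in the gas phase, unless something else is named, and a barrier is counted from the minimum at the reactant end of the path. The bond orders are of Wiberg's kind, in the IAO basis. Keep your eye on N1-C9 and C9-C3: at 2% of the stretch of the path in which the bonds change the electronic energy at B3LYP-D3(BJ)/def2-SVP in the gas phase is 7.8 kcal/mol above the minimum at the reactant end of the path, with N1-C9 at 1.43 Å (bond order 1.07), C9-C3 at 1.72 Å (0.78).

Where does the transition state lie? The transition state lies at 55% of the stretch of the path in which the bonds change. The blind forecast that the transition state would be late holds: judged by how far the bond changes have come at the transition state, 71% on average (under 40% early, over 60% late), the transition state is late; the per cent of the stretch says where it lies on the way, which is another measure.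

How high is the climb? It comes out as a 42.5 kcal/mol barrier in electronic energy above the minimum at the reactant end of the path at ωB97M-V/def2-TZVP//B3LYP-D3(BJ)/def2-SVP in the gas phase. Beside it stands a 43.4 kcal/mol barrier in electronic energy above the minimum at the reactant end of the path at B3LYP-D3(BJ)/def2-SVP in the gas phase. The blind forecast of 40.0 kcal/mol for the barrier in electronic energy above the minimum at the reactant end of the path at B3LYP-D3(BJ)/def2-SVP in the gas phase was 3.4 kcal/mol too low.

Now take each breaking bond on its own: N1-C9 reaches half of its change at 37% of the stretch of the path in which the bonds change, and C9-C3 reaches half of its change at 41% of that stretch. On the sequence: the blind forecast that C9-C3 would change before N1-C9 along the path stays open: the calculation does not settle it.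

How many stages does the path have? The forecast that the path would run in two stages does not hold: along the path the bonds change in one stage.

Once more, look at N1-C9 and C9-C3: at 98% of the stretch of the path in which the bonds change the electronic energy at B3LYP-D3(BJ)/def2-SVP in the gas phase is 39.1 kcal/mol above the minimum at the reactant end of the path, with N1-C9 at 2.49 Å (bond order 0.11), C9-C3 at 2.80 Å (0.03). The point at 98% of that stretch is not the path's end: its energy stands 4.0 kcal/mol above the minimum at the product end of the path. The calculation gives a reaction energy of 35.1 kcal/mol in electronic energy between the minima at the two ends of the path at B3LYP-D3(BJ)/def2-SVP in the gas phase. With the geometries unchanged, a better level, ωB97M-V/def2-TZVP, gives this step a reaction energy of +26.8 kcal/mol.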